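The azide `CC(C)(C)[N:4]=[N+:5]=[N-:1]` carries a tert-butyl group on N4, and its other end, N1, bears no substituent. In the alkyne `[CH:6]#[C:2]C(F)(F)F` the trifluoromethyl group sits on C2, while C6 holds only a hydrogen atom. As drawn, N4-C2 forms and N1-C6 forms, so a five-membered ring closes and the two substituents end up on neighbouring ring atoms in `CC(C)(C)n1nncc1C(F)(F)F`.

The forecaster reasoned that bending the two linear partners toward the ring shape would be the main cost of the climb. It thought that the trifluoromethyl group would draw electron density from the alkyne and should ease the attack of the azide. The forecaster argued that this orientation pairs C2 with N4 and would be the poorer orbital match, and that the closeness of the two substituents should add to the climb. For the reaction energy the forecaster expected a strong release from two new sigma bonds and a stabilised ring, with the neighbouring substituents expected to take back a part of it.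

A convention comes before any energy: barriers are counted from the separated molecules; unless something else is named they are given in electronic energy, in the gas phase, at ωB97M-V/def2-TZVP//B3LYP-D3(BJ)/def2-SVP. For this saddle point the calculation gives a 16.4 kcal/mol barrier in electronic energy above the separated molecules at ωB97M-V/def2-TZVP//B3LYP-D3(BJ)/def2-SVP in the gas phase. As to the climb, the blind forecast of 22.0 kcal/mol for the barrier in electronic energy above the separated molecules at ωB97M-V/def2-TZVP//B3LYP-D3(BJ)/def2-SVP in the gas phase was 5.6 kcal/mol too high. The two sides of the reaction are separated by a reaction energy of -75.1 kcal/mol in electronic energy between the separate, relaxed molecules of the two sides at ωB97M-V/def2-TZVP//B3LYP-D3(BJ)/def2-SVP in the gas phase. The blind forecast of -58.0 kcal/mol for the reaction energy in electronic energy between the separate, relaxed molecules of the two sides at ωB97M-V/def2-TZVP//B3LYP-D3(BJ)/def2-SVP in the gas phase was 17.1 kcal/mol too high.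

The same saddle point can be quoted in other kinds of energy. With vibrations at rest included, going from electronic energy to electronic energy with zero-point energy at B3LYP-D3(BJ)/def2-SVP in the gas phase moves the barrier, counted from the separated molecules, by 1.0 kcal/mol, which counts as about the same. One step on, going from electronic energy to enthalpy at B3LYP-D3(BJ)/def2-SVP in the gas phase moves the barrier, counted from the separated molecules, by 0.5 kcal/mol, which counts as about the same. The free energy of activation is the difference in free energy between the saddle point and its starting point, thermal and entropic terms included, and it is the quantity that enters a rate expression. In the harmonic treatment, going from electronic energy to free energy (harmonic, 1 atm) at B3LYP-D3(BJ)/def2-SVP in the gas phase raises the barrier, counted from the separated molecules, by 13.4 kcal/mol. Changing the standard state leads to a 27.8 kcal/mol barrier in free energy (harmonic, 1 M) above the separated molecules at ωB97M-V/def2-TZVP//B3LYP-D3(BJ)/def2-SVP in the gas phase. Treating the low modes differently yields a 28.5 kcal/mol barrier in free energy (low modes after Grimme, 1 M) above the separated molecules at ωB97M-V/def2-TZVP//B3LYP-D3(BJ)/def2-SVP in the gas phase.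

Next the geometries are kept and the level is varied: the barrier in electronic energy above the separated molecules in the gas phase, always with the saddle point and the minima on both sides as optimised at B3LYP-D3(BJ)/def2-SVP, comes to 9.7 kcal/mol at B3LYP-D3(BJ)/def2-SVP, 15.3 kcal/mol at B3LYP-D3(BJ)/def2-TZVP, 18.7 kcal/mol at M06-2X/def2-TZVP, 14.2 kcal/mol at PBE0-D3(BJ)/def2-TZVP and 16.4 kcal/mol at ωB97M-V/def2-TZVP. The medium is varied last. For the polar medium, going from the gas phase to the SMD (solvation model based on density) continuum model of acetonitrile at B3LYP-D3(BJ)/def2-SVP, in electronic energy, raises the barrier, counted from the separated molecules, by 1.1 kcal/mol. For the other medium, going from the gas phase to the SMD (solvation model based on density) continuum model of toluene at B3LYP-D3(BJ)/def2-SVP, in electronic energy, moves the barrier, counted from the separated molecules, by 0.0 kcal/mol, which counts as about the same.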